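Which groups sit at the reacting atoms? Ethanol brings a methyl group on its methylene carbon, and 2,2-dimethylpropanal brings a tert-butyl group on its aldehyde carbon, in the reaction as drawn: `C[CH2:4][OH:1].CC(C)(C)[CH:7]=[O:3]>>CC(C)(C)[CH:7]([O:3][CH2:4]C)[OH:1]`. In this step two carbon-oxygen bonds form, a carbon-oxygen bond breaks and a carbon-oxygen double bond becomes a single bond; the steps of its class, steps that start from two molecules, taken from a public data set and computed anew, all share this pattern of bonds between the same elements. For the class it counts which bonds change and which of them share an atom, nothing else in the molecules; no member has more than 10 non-hydrogen atoms.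

What does each molecule offer at these atoms? In ethanol, C4 is the methylene carbon. It is bonded to the methyl carbon, to two hydrogens and to the hydroxyl oxygen O1, and O1 bears one hydrogen. In the aldehyde, C7 bears one hydrogen and the tert-butyl group, and it is double-bonded to O3.

Which bonds change between these atoms? C4-O1 breaks, and the methylene carbon parts from the hydroxyl oxygen. C7-O1 forms, joining that oxygen to the aldehyde carbon. O3-C4 forms, joining the ethyl group to the former carbonyl oxygen, and C7-O3 drops to a single bond. At the saddle point C7, O3, C4 and O1 form a ring of four atoms.

What is new in the product? C7 now bears a hydroxyl group and an ethoxy group, which makes the product a hemiacetal.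

Geometries from B3LYP-D3(BJ)/def2-SVP; on them electronic energies in the gas phase, barriers from the separated molecules. At B3LYP/def2-SVP this step's barrier is 63.6 kcal/mol, at B3LYP-D3(BJ)/def2-SVP 57.9 kcal/mol: a move by -5.7 kcal/mol. In its class, 102 steps computed alike, the same change comes to -4.5 kcal/mol in the median and to between -6.0 kcal/mol and -3.7 kcal/mol in eight of ten: this step lies inside that span. Take the barrier at B3LYP/def2-SVP of a next step computed alike and add the median of its class; the barrier at B3LYP-D3(BJ)/def2-SVP should lie within 1.5 kcal/mol of that: eight of ten or more of the counted steps lay inside. With nothing added this step's barriers at B3LYP/def2-SVP and at B3LYP-D3(BJ)/def2-SVP lie 5.7 kcal/mol apart; adding the median gives 59.1 kcal/mol and leaves 1.2 kcal/mol: within the allowance. The 102 steps counted include this step.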